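The question is what the step `O=[C:4]=[C:1](Cl)Cl.O=[C:8]=[C:9](Cl)Cl>>O=[C:4]1[C:1](Cl)(Cl)[C:8](=O)[C:9]1(Cl)Cl` does to its atoms: what each molecule is, which bonds are new and which bonds are altered. C1 and C9 each carry two chlorine atoms, and their double-bonded neighbours, C4 and C8, each carry a doubly bonded oxygen atom. No hydrogen atom stands anywhere in the reaction. The step drawn here, read from left to right, is a [2+2] cycloaddition of two ketenes to a cyclobutane-1,3-dione. On the left stand two separate molecules of one compound, dichloroketene, drawn twice under different labels. Each is a short chain in which a central carbon has two double bonds, one to oxygen and one to the carbon with the chlorine atoms. In one molecule C4 is the central carbon and C1 the chlorinated one; in the other, C8 and C9 have these roles. On the right stands a single molecule with a ring of four carbon atoms. In this ring the two carbonyl carbons, C4 and C8, stand across from each other, as do the chlorinated carbons C1 and C9. C1-C8 forms and C4-C9 forms, and each new bond joins a chlorinated carbon of one molecule to the central carbon of the other. C1-C4 drops to a single bond, and C9-C8 drops to a single bond.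

One set of geometries, optimised at B3LYP-D3(BJ)/def2-SVP, serves both levels; each reaction energy is taken between the separate, relaxed molecules of the two sides; all energies are electronic energies in the gas phase. At B3LYP-D3(BJ)/def2-SVP this step's reaction energy is -40.0 kcal/mol; at B3LYP-D3(BJ)/def2-TZVP it is -33.3 kcal/mol, a shift of +6.7 kcal/mol. Among the 52 steps counted for this class, shifts run from +6.0 kcal/mol to +8.0 kcal/mol in eight cases of ten, with a median of +6.9 kcal/mol; this step is among those counted and lies inside that span. For a further step of this class, add 6.9 kcal/mol to its reaction energy at B3LYP-D3(BJ)/def2-SVP to estimate the one at B3LYP-D3(BJ)/def2-TZVP; the margin is 1.1 kcal/mol, that span's farthest reach from its median; what the margin covers is the shift's spread among the counted steps, not the error of either level. Worked on this step, -40.0 kcal/mol plus 6.9 kcal/mol makes -33.1 kcal/mol; the value computed at B3LYP-D3(BJ)/def2-TZVP is -33.3 kcal/mol; the difference, 0.2 kcal/mol, is inside the margin. This step's reaction energy is better taken from ωB97M-V/def2-TZVP, which on the same geometries gives -39.6 kcal/mol.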